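In `C[C:7]1(C)[C:5](=O)[O:3][C@H:2]1c1ccc(Br)cc1>>C[C:7](C)=[CH:2]c1ccc(Br)cc1.O=[C:5]=[O:3]` the bonds to settle are C7-C5 and C2-O3, and both have to break. The step drawn here, read from left to right, is a loss of carbon dioxide from a beta-lactone ([2+2] cycloreversion to an alkene).

The starting material `C[C:7]1(C)[C:5](=O)[O:3][C@H:2]1c1ccc(Br)cc1` is built around a four-membered ring of three carbons and one oxygen: C7, C5, O3 and C2. C5 is the carbonyl carbon of that ring. It carries a double bond to an oxygen outside the ring and single bonds to O3 and C7. O3 is the ring oxygen, joined to C5 and C2. C7 is a quaternary carbon: besides its two ring bonds it bears two methyl groups and no hydrogen. C2 bears one hydrogen and a phenyl ring with a bromine opposite the point of attachment. C2 is also the one stereocentre of the molecule, drawn with a single configuration.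

The four ring bonds fall into two pairs. C7-C5 and C2-O3 stand opposite each other in the ring, and these are the two that break. The other pair, C7-C2 and O3-C5, stay as links between their atoms. The bromine, the aryl ring and the two methyl groups stay on the atoms that carry them, and the bonds to them are absent from the list of changes.

Cutting the ring in this way gives two molecules. One is `C[C:7](C)=[CH:2]c1ccc(Br)cc1`, where C7-C2 rises to a double bond: C7 now bears two methyl groups on an alkene carbon, C2 bears its hydrogen and the aryl ring, and the stereocentre is gone. The other is `O=[C:5]=[O:3]`, where O3-C5 rises to a double bond and C5 bears two double bonds to oxygen.

Counted from the reactant at its lowest located minimum; in this class one molecule passes through the saddle point; all at B3LYP-D3(BJ)/def2-SVP, geometries and harmonic frequencies too, as an ideal gas at 298.15 K and 1 atm. Added here are the changes in zero-point energy and thermal enthalpy and the entropy term, which is minus the temperature times the change in entropy. This reaction's barrier: 37.0 kcal/mol in electronic energy, 33.4 kcal/mol in free energy; the correction is -3.6 kcal/mol. The entropy term alone comes to -1.5 kcal/mol: a single molecule keeps its translation and nearly all its rotation on the way to the saddle point. 170 reactions of the class are counted: their median correction is -2.9 kcal/mol, and four of five run from -3.4 kcal/mol to -2.3 kcal/mol; here it lies under that range. For a further reaction of the class: its electronic barrier less 2.9 kcal/mol, margin 0.6 kcal/mol: enough in at least four of five counted reactions. What the median correction gives here, 34.1 kcal/mol, misses the computed 33.4 kcal/mol by 0.7 kcal/mol: outside the margin. On the same geometries the more reliable ωB97M-V/def2-TZVP gives this step an electronic barrier of 44.1 kcal/mol.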